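Let us put the step on the board: `CC(=O)O[C:9](=[CH2:4])[CH2:2][O:6][C:7]#[N:5]>>CC(=O)O[C:9]([CH2:4][N:5]=[C:7]=[O:6])=[CH2:2]`. C9 carries the oxygen of the ester group and is doubly bonded to the methylene carbon C4. The other neighbour of C9 is C2, a methylene carbon that holds O6, and O6 is joined to C7, the carbon of the cyano group, with N5 at the other end of that triple bond. Reading across the arrow, we see N5 now bound to C4, C7 doubly bonded to both N5 and O6, and the ester group still on C9. So N5-C4 forms and O6-C2 breaks. C9-C4 drops to a single bond, and C2-C9 rises to a double bond. C7-O6 rises to a double bond as well. A line drawn from N5 to C4 closes a ring of six atoms: N5, C7, O6, C2, C9 and C4.

The step drawn here, read from left to right, is a [3,3]-sigmatropic rearrangement of an allylic cyanate or thiocyanate to an isocyanate or isothiocyanate.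

What should we think before any number? The forecaster expected one cyclic transition state and no intermediate, a path in one stage. It reasoned that the cyanate should be a good leaving group at oxygen, and that the nitrogen should be nucleophilic enough to bond to C4. The forecaster thought the oxygen on C9 should stabilize positive character on the allyl fragment and lower the barrier, though it was probably mistaken about that stabilization: C9 is the middle carbon of the allyl unit, and such charge sits mainly on the two ends. The forecaster concluded that these points should fix a figure for the barrier. The forecaster judged O6-C2 to be the weaker and more polarized of the two bonds, and it reasoned that O6-C2 should change first. The forecaster argued that a strongly downhill conversion should put the transition state early, closer to the reactant than to the product.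

Let us fix our terms for the calculation. The setting, unless another is named: electronic energy, B3LYP-D3(BJ)/def2-SVP, the gas phase, with a barrier measured from the minimum at the reactant end of the path. Bond orders are Wiberg bond orders in the IAO basis.

Where along the stretch of changing bonds does the transition state lie? 36% of the stretch of the path in which the bonds change lies before the transition state. Our eyes go to N5-C4 and O6-C2 there. The point at 36% of the stretch of the path in which the bonds change has an electronic energy at B3LYP-D3(BJ)/def2-SVP in the gas phase of 17.8 kcal/mol above the minimum at the reactant end of the path, with 2.38 Å for N5-C4 (bond order 0.20), 2.02 Å for O6-C2 (0.35).

The height of that saddle point comes to a barrier of 21.3 kcal/mol above the minimum at the reactant end of the path, in electronic energy at ωB97M-V/def2-TZVP//B3LYP-D3(BJ)/def2-SVP in the gas phase. The path's own figure is a barrier of 17.8 kcal/mol above the minimum at the reactant end of the path, in electronic energy at B3LYP-D3(BJ)/def2-SVP in the gas phase. The blind forecast of 22.0 kcal/mol for the barrier in electronic energy above the minimum at the reactant end of the path at B3LYP-D3(BJ)/def2-SVP in the gas phase lies 4.2 kcal/mol over the calculated value.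

On the place of the saddle point along the path, the blind forecast that the transition state would be early does not hold: at the transition state the two forming and breaking bonds stand, on average, at 40% of their change in bond order; under 40% counts as early and over 60% as late, so it is central; the per cent of the stretch measures something else, the place on the way. The blind forecast that the path would run in one stage holds: the path runs in one stage.

Do the two bonds change together or one after the other? The forecast that O6-C2 would change before N5-C4 along the path holds: along the path N5-C4 lags behind O6-C2. O6-C2 has made half of its change by 30% of the stretch of the path in which the bonds change, while N5-C4 has made half of its change by 62% of that stretch.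

Stepping on along the path, we keep our eyes on N5-C4 and O6-C2. The point at 75% of the stretch of the path in which the bonds change has an electronic energy at B3LYP-D3(BJ)/def2-SVP in the gas phase of 2.0 kcal/mol above the minimum at the reactant end of the path, with 1.81 Å for N5-C4 (bond order 0.67), 2.45 Å for O6-C2 (0.06). At 75% of that stretch the path is not yet at its end: the energy there lies 34.7 kcal/mol above the minimum at the product end of the path. The step comes with a -32.7 kcal/mol reaction energy between the minima at the two ends of the path, in electronic energy at B3LYP-D3(BJ)/def2-SVP in the gas phase.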